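`Cc1cc2[c:7]([C:9](=[O:1])[O-:8])[n:3][o:6][c:10]2cc1F`

A carboxylate group sits on C7, with C9 as its carbon and O1 and O8 as its oxygens. C7 is bonded to N3, N3 to O6, and O6 to C10. The reactant has a five-membered ring fused to a benzene ring, and the benzene ring also bears a methyl group and a fluorine. The step as drawn is `Cc1cc2[c:7]([C:9](=[O:1])[O-:8])[n:3][o:6][c:10]2cc1F>>Cc1cc([C:7]#[N:3])[c:10]([O-:6])cc1F.[C:9](=[O:1])=[O:8]`. As drawn, from left to right, this step is a Kemp decarboxylation, in which a 1,2-benzisoxazole-3-carboxylate loses carbon dioxide as the N-O bond breaks, drawn as one step.

Two bonds break, C9-C7 and N3-O6. On the product side, C7-N3 is the triple bond of a cyano group, O6 carries the negative charge on C10, and C9 has left with O1 and O8 as carbon dioxide. Which of the two breaking bonds changes first, and what becomes of the negative charge?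

The calculation places a C9-C7 distance of 1.53 Å at the reactant end of the path beside an N3-O6 distance of 1.41 Å. The next stationary point carries a single imaginary frequency of 403i cm-1, with C9-C7 at 1.80 Å and N3-O6 at 2.12 Å at the transition state.

Charges are IAO charges and bond orders are Wiberg bond orders in the IAO basis, at B3LYP-D3(BJ)/ma-def2-SVP (with p functions on hydrogen). How far has each breaking bond come? C9-C7 has covered 45% of the way to its product bond order at the transition state, and N3-O6 has covered 67% of the way to its product bond order. The bond order of N3-O6 at the transition state, 0.36, is smaller than that of C9-C7, 0.51. The future cyano group has C7-N3 with a bond order of 2.13 at the transition state. As for the sequence along the path, along the path N3-O6 changes before C9-C7.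

The negative charge is drawn on the carboxylate in the reactant and on O6 in the product. For that oxygen, the calculation has O6 with a charge of -0.21 e at the reactant end of the path and O6 with a charge of -0.52 e at the transition state.

What is the shape of the path? The step has a synchronicity of 0.80 at the transition state. In profile, the path runs in one stage, and the saddle point is central.

How high is the barrier, and where does the step end? Unless something else is named, barriers are counted from the minimum at the reactant end of the path and given in free energy (harmonic, 1 atm), in a conductor-like polarizable continuum model of acetonitrile, at B3LYP-D3(BJ)/def2-TZVP//B3LYP-D3(BJ)/ma-def2-SVP (with p functions on hydrogen); the geometries were optimised in that medium too. The calculation gives a barrier of 13.6 kcal/mol at B3LYP-D3(BJ)/def2-TZVP//B3LYP-D3(BJ)/ma-def2-SVP (with p functions on hydrogen) in a conductor-like polarizable continuum model of acetonitrile, in free energy (harmonic, 1 atm), above the minimum at the reactant end of the path. The step closes with a reaction energy of -37.4 kcal/mol at B3LYP-D3(BJ)/def2-TZVP//B3LYP-D3(BJ)/ma-def2-SVP (with p functions on hydrogen) in a conductor-like polarizable continuum model of acetonitrile, in free energy (harmonic, 1 atm), between the minima at the two ends of the path. For steps of this kind the more reliable ωB97M-V/def2-TZVP puts the barrier about 11 kcal/mol higher than B3LYP-D3(BJ)/def2-TZVP does.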